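Groups on the reacting atoms, read straight off the drawing: `C[N:3]=[N+:1]=[N-:7].CC/[CH:9]=[CH:8]/C=O>>CC[C@@H:9]1[N:7]=[N:1][N:3](C)[C@H:8]1C=O`. The step drawn here, read from left to right, is a 1,3-dipolar cycloaddition of an azide to an alkene.

The azide is methyl azide, a chain of three nitrogens. N3 carries the methyl group and is drawn double-bonded to N1. N1 stands in the middle of the chain with the formal plus charge, and it is double-bonded in turn to N7, the bare terminal nitrogen, which has the formal minus charge. The other partner is an aldehyde with its carbon-carbon double bond right next to the carbonyl group. C8 carries the formyl group and one hydrogen; C9 carries the ethyl group and one hydrogen. The ethyl and formyl groups are drawn trans across C8-C9. Each alkene carbon thus has one substituent, and the two substituents differ.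

The labels pair the ends: the methyl-bearing N3 goes to the formyl-bearing C8, and the terminal N7 goes to the ethyl-bearing C9. Two bonds form, N3-C8 and N7-C9. In the same step C8-C9 drops to a single bond, and N3-N1 drops to a single bond. N1-N7 is drawn double on both sides. At the transition state the reacting atoms form a ring of five atoms, and the carbonyl of the formyl group is s-trans to the reacting C8-C9 double bond.

New in the product is the ring closed through N3, N1, N7, C9 and C8, with no formal charges as drawn. N3 now bears the methyl group and two ring bonds, C8 is a stereocentre bearing the formyl group, and C9 is a stereocentre bearing the ethyl group.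

Counted from the separated molecules: electronic energies, gas phase, geometries from B3LYP-D3(BJ)/def2-SVP throughout. At B3LYP-D3(BJ)/def2-SVP this step's barrier is 13.2 kcal/mol, at B3LYP-D3(BJ)/def2-TZVP 17.6 kcal/mol: a move by +4.4 kcal/mol. Among the 443 steps of its class computed alike the median move is +4.2 kcal/mol; between +3.4 kcal/mol and +5.3 kcal/mol lie eight of ten: this step lies inside that span. What to allow for on a next step of this class computed alike: 1.1 kcal/mol around the barrier at B3LYP-D3(BJ)/def2-SVP with the class's median added, as in eight of ten or more of these steps. Held against this step: the sum, 17.4 kcal/mol, lies 0.2 kcal/mol from the barrier at B3LYP-D3(BJ)/def2-TZVP, 17.6 kcal/mol: inside the allowance.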